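`CO[C:3]1=[CH:4][CH:9]=[CH:6]C1.O=[N+]([O-])[CH:2]=[CH2:5]`

Six carbon atoms make up the ring in which the bonds change at the saddle point: C3, C4, C9 and C6 from the diene `COC1=CC=CC1`, C2 and C5 from the nitroalkene `C=C[N+](=O)[O-]`. The labelled reaction is `CO[C:3]1=[CH:4][CH:9]=[CH:6]C1.O=[N+]([O-])[CH:2]=[CH2:5]>>CO[C@@:3]12C[C@@H:6]([CH:9]=[CH:4]1)[C@@H:2]([N+](=O)[O-])[CH2:5]2`. C3 carries the methoxy group and C2 carries the nitro group. Two bonds form, C3-C5 and C6-C2. C3-C4 drops to a single bond, C9-C6 drops to a single bond, and C5-C2 drops to a single bond. C4-C9 rises to a double bond. The product `CO[C@]12C=C[C@H](C1)[C@@H]([N+](=O)[O-])C2` is a bicycle with the methoxy group at a bridgehead, and the saddle point is the endo one.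

The saddle point and the minima on both sides were optimised at B3LYP-D3(BJ)/def2-SVP; every other level here is a single point on those structures. A barrier quoted in a paper always belongs to some level. How far does the number for this step differ from one level to another? Which way does each change of level take it?

A word on conventions before any energy: unless something else is named, an energy here is an electronic energy at B3LYP-D3(BJ)/def2-SVP in the gas phase, and a barrier is counted from the separated molecules.

The shifts are told ahead of the barriers themselves, one functional after another and one basis set after another. In electronic energy in the gas phase, the change from B3LYP-D3(BJ)/def2-SVP to M06-2X/6-31G(d)//B3LYP-D3(BJ)/def2-SVP moves the barrier, counted from the separated molecules, by 0.8 kcal/mol, which counts as about the same. With the other basis set, in electronic energy in the gas phase, the change from B3LYP-D3(BJ)/def2-SVP to M06-2X/6-311+G(d,p)//B3LYP-D3(BJ)/def2-SVP raises the barrier, counted from the separated molecules, by 2.2 kcal/mol. Next in line, in electronic energy in the gas phase, the change from B3LYP-D3(BJ)/def2-SVP to ωB97X-D/def2-SVP//B3LYP-D3(BJ)/def2-SVP raises the barrier, counted from the separated molecules, by 3.7 kcal/mol. For the remaining level, in electronic energy in the gas phase, the change from B3LYP-D3(BJ)/def2-SVP to ωB97X-D/def2-TZVP//B3LYP-D3(BJ)/def2-SVP raises the barrier, counted from the separated molecules, by 7.9 kcal/mol.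

What are the barriers themselves? At the geometry's own level the calculation finds a barrier in electronic energy above the separated molecules at B3LYP-D3(BJ)/def2-SVP in the gas phase that comes to 5.2 kcal/mol. The single points then yield a barrier in electronic energy above the separated molecules at M06-2X/6-31G(d)//B3LYP-D3(BJ)/def2-SVP in the gas phase that comes to 6.0 kcal/mol. Beside it stands a barrier in electronic energy above the separated molecules at M06-2X/6-311+G(d,p)//B3LYP-D3(BJ)/def2-SVP in the gas phase that comes to 7.4 kcal/mol. Computed next is a barrier in electronic energy above the separated molecules at ωB97X-D/def2-SVP//B3LYP-D3(BJ)/def2-SVP in the gas phase that comes to 8.9 kcal/mol. The list closes with a barrier in electronic energy above the separated molecules at ωB97X-D/def2-TZVP//B3LYP-D3(BJ)/def2-SVP in the gas phase that comes to 13.1 kcal/mol.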